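Both reactions start from the same ring partner, `CS[c:9]1o[cH:1][cH:2][cH:8]1`, and in both an aldehyde carbon-oxygen double bond adds across that ring. The reaction with the dimethoxymethyl group is drawn as `CS[c:9]1o[cH:1][cH:2][cH:8]1.COC(OC)[CH:3]=[O:4]>>COC(OC)[C@@H:3]1[C@:9]2(SC)O[C@@H:1]([CH:2]=[CH:8]2)[O:4]1`. C9, the ring carbon that carries the methylthio group, takes on the aldehyde carbon C3, and the new bond is C9-C3. C1, the other carbon next to the ring oxygen, takes on the aldehyde oxygen O4, and the new bond is C1-O4. Two bonds form. C8-C2 rises to a double bond, C9-C8 and C2-C1 drop to single bonds, and C3-O4 drops to a single bond. The reacting atoms form a ring of six atoms at the transition state, exo in both reactions.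

One thing differs: the group on C3. One aldehyde is `COC(C=O)OC`, with the dimethoxymethyl group, and the other is `O=Cc1ccccc1Cl`, with the 2-chlorophenyl group. The change therefore sits directly on an atom that gains a bond. What does this swap do to the barrier? Which of the two new bonds responds, and in which direction? Where does each reaction end?

Energies come first, and the level is ωB97M-V/def2-TZVP//B3LYP-D3(BJ)/def2-SVP in the gas phase, the energies are given in electronic energy and a barrier is counted from the separated molecules, unless something else is named. In the calculation, going from the 2-chlorophenyl member to the dimethoxymethyl member lowers the barrier in electronic energy above the separated molecules at ωB97M-V/def2-TZVP//B3LYP-D3(BJ)/def2-SVP in the gas phase by 2.5 kcal/mol, from 24.7 kcal/mol to 22.2 kcal/mol.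

Now the two transition states, one bond at a time. By bond order is meant the Wiberg bond order in the IAO basis, at B3LYP-D3(BJ)/def2-SVP. A chemist looks first at the carbon that carries the change. That carbon is C3, and its new bond is C9-C3. How long is this bond at each transition state? C9-C3 at the transition state of the dimethoxymethyl member, 1.95 Å, is shorter than that bond at the transition state of the 2-chlorophenyl member, 2.07 Å. How far has it come? The share of its change in bond order that C9-C3 has made at the transition state of the dimethoxymethyl member, 59%, is larger than that at the transition state of the 2-chlorophenyl member, 53%.

The other new bond, C1-O4, joins the aldehyde oxygen to the ring. What do the same two questions give here? C1-O4 at the transition state of the 2-chlorophenyl member, 1.78 Å, is shorter than that bond at the transition state of the dimethoxymethyl member, 1.93 Å. In the optimised structures, the share of its change in bond order that C1-O4 has made at the transition state of the 2-chlorophenyl member, 57%, is larger than that at the transition state of the dimethoxymethyl member, 45%.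

How do the two new bonds stand against each other within the chlorinated member? At the transition state of the 2-chlorophenyl member, C1-O4 and C9-C3 are about equally far along. And where does the saddle point lie on the path? Seen along the whole route, the transition state is central in both members.

Where does each reaction end once the new ring is closed? The reaction energy in electronic energy between the separate, relaxed molecules of the two sides at ωB97M-V/def2-TZVP//B3LYP-D3(BJ)/def2-SVP in the gas phase for the 2-chlorophenyl member, 1.8 kcal/mol, is higher than that for the dimethoxymethyl member, -3.8 kcal/mol.

Does the C9-C3 distance at the transition state go along with the barrier here?

In this pair the lower barrier in electronic energy above the separated molecules at ωB97M-V/def2-TZVP//B3LYP-D3(BJ)/def2-SVP in the gas phase goes with the shorter C9-C3 distance at the transition state.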